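The reaction as drawn: `C[SiH2:6][CH2:8]/[CH:3]=[CH:1]/c1cccc(C#N)c1>>C[SiH2:6][C@H:1](c1cccc(C#N)c1)[CH:3]=[CH2:8]`. Read the substituents off this line. Si6 carries one methyl group and two hydrogens, and its fourth bond goes to C8, a methylene carbon. C8 is joined to C3, and C3 is doubly bonded to C1; each of these two alkene carbons bears one hydrogen. C1 also carries a phenyl ring with a cyano group in the meta position, counted from the ring carbon attached to C1. Note to self: the reactant is a neutral open-chain silane, with silicon on one end of the three-carbon chain C8, C3, C1 and the aryl ring on the other end.

Silicon changes ends of that chain: Si6-C8 breaks and Si6-C1 forms. C8-C3 rises to a double bond, and C3-C1 drops to a single bond. What is new in the product: C1 is now a stereocentre bearing silicon, the aryl ring, one hydrogen and C3, and C8 is a terminal methylene end.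

Of this reaction's class 51 reactions are computed by us and summarised on a card (the numbers of one class's reactions, counted together); each is, as drawn, a 1,3-silyl shift of an allylsilane; these reactions all start from an allylsilane with an (E) group at position 3 and one methyl group and two hydrogens on silicon. The level is ωB97M-V/def2-TZVP//B3LYP-D3(BJ)/def2-SVP in the gas phase, the energies are electronic, and a barrier counts from the minimum at the reactant end of the path. Half of the card's barriers lie under 47.5 kcal/mol, half over it; the middle eight tenths reach from 43.3 kcal/mol to 50.6 kcal/mol. The card's test on itself: each member is left out in turn and given the median of the others; the mean absolute error is 2.5 kcal/mol, and 53% of the estimates lie within two kcal/mol. This reaction's own estimate, made without it, is 47.5 kcal/mol. The calculation on this reaction itself puts the barrier at 45.6 kcal/mol. That lies inside the span of the card's middle eight tenths. Estimate and calculation lie 1.9 kcal/mol apart, the estimate too high; on the mean the card errs by 2.5 kcal/mol, so this miss is the smaller. At the saddle point, the card has Si6-C1 between 2.32 Å and 2.39 Å in eight of ten reactions and estimates 2.36 Å; calculated: 2.37 Å; the card has Si6-C8 between 2.34 Å and 2.46 Å in eight of ten reactions and estimates 2.41 Å; calculated: 2.45 Å.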